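Let us begin with what the forecaster could see, and what it could not. It had the structures and the bonds that change, and it had no number from the calculation. You have the same view, so look at the reaction as drawn: `c12[cH:7][cH:6][c:2](Oc3ccc(CN4CCC[C@H]4c4ccc(Cl)cc4)cc3)c(c1o[nH]c2=O)Cl.[CH3:9]>>c1cc(O[C:2]2[C@@H:6]([CH:7]c3c(=O)[nH]oc3C=2Cl)[CH3:9])ccc1CN1[C@@H](CCC1)c1ccc(cc1)Cl`

As drawn, the step is an attack of a small carbon radical on a ring carbon of a six-membered aromatic ring.

Read the labels with care. On the left stand the substrate and the methyl radical, whose carbon is C9. C6 is a ring carbon carrying one hydrogen, with C2 on one side and C7 on the other, and C2 bears the aryloxy oxygen. C6-C9 is the bond that forms. In the product C6 carries the methyl group and its hydrogen, and C6-C7 and C2-C6 each drop to a single bond.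

What should such a step cost? The forecaster reasoned that nothing would break except part of the ring's pi system. It thought C6 would offer minimal hindrance because it carried only a hydrogen. The forecaster judged the methyl radical slightly nucleophilic, and it thought the fused ring electron-poor enough to suit it. The forecaster mistakenly expected the spin on C7 to spread into the neighbouring carbonyl acceptor, and so to stabilise the adduct more than in benzene; in fact the spin spreads over the carbons ortho and para to C6, and the carbonyl sits on a meta carbon. It reasoned that the electronic barrier would lie a little below that for benzene. The forecaster argued that joining two species into one would cost entropy, and that this cost should be added to the electronic barrier. The forecaster assumed an early transition state, and it expected the forming bond to remain long.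

So what does the calculation say? Counting starts at the separate molecules, with gas-phase free energy (Grimme's treatment of low modes, at 298 K and 1 atm). Structures and energies are those of OrbMol v2, which is a neural network potential.

How high is the step, then? The calculation gives it a barrier that comes to 21.0 kcal/mol. The blind forecast of 17.5 kcal/mol for the barrier lay 3.5 kcal/mol too low. And how do the two sides compare? You find a -1.5 kcal/mol reaction energy between the separated, relaxed molecules of both sides. One initial conformer lies behind the barrier.

Now turn to the geometry, and take the ring bonds. You read C6-C7 measuring 1.38 Å at the reactant end beside C2-C6 measuring 1.40 Å at the start of the path. Then you have C6-C7 at 1.41 Å in the transition structure beside C2-C6 of length 1.43 Å at the transition state. Then come C6-C7 measuring 1.50 Å at the path's end and C2-C6 measuring 1.51 Å at the path's end.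

And the new bond? The product has C6-C9 measuring 1.54 Å at the product end. The computed saddle point shows C6-C9 at 2.16 Å at the saddle. The guess of 2.30 Å for C6-C9 came out 0.14 Å too long. The potential was fitted to ωB97M-V in def2-TZVPD. To match DFT on steps of this kind, the energy of the separated reactants was raised by four tenths of a kcal/mol.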